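`CC1(C2CC2)CC[C:3](=[O+:6][O-:2])CC1`

A: The one bond to make is C3-O2, and the drawing breaks none. C3-O6 drops to a single bond. The reaction is `CC1(C2CC2)CC[C:3](=[O+:6][O-:2])CC1>>CC1(C2CC2)CC[C:3]2(CC1)[O:6][O:2]2`.

B: Read the left side for me.

A: On the left stands a six-membered carbon ring. One ring carbon bears a methyl group and a cyclopropyl group, and C3 stands opposite it in the ring. C3 carries a double bond to O6. O6 carries a positive formal charge, and O2, bonded to O6 alone, carries a negative formal charge. C3 has three neighbours here: two ring carbons and O6.

B: Now the right side.

A: There C3, O6 and O2 make a three-membered ring, and C3 belongs to both rings. It has four neighbours, with O2 as the new one. O2 and O6 stay bonded to each other on both sides of the arrow. Both formal charges are gone, and the methyl and cyclopropyl groups keep their carbon. The step drawn here, read from left to right, is a closure of a carbonyl oxide to a dioxirane.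

B: Settle the terms, then, ahead of any numbers.

A: Throughout, energies are given in electronic energy at B3LYP-D3(BJ)/def2-SVP in the gas phase and a barrier is counted from the minimum at the reactant end of the path, unless something else is named. For the bonds, by bond order is meant the Wiberg bond order in the IAO basis.

B: Give me the shape of the path in a sentence.

A: The path runs in one stage.

B: How high is the barrier to closing the ring through C3 and O2?

A: The calculation gives a barrier that comes to 21.8 kcal/mol above the minimum at the reactant end of the path, in electronic energy at B3LYP-D3(BJ)/def2-SVP in the gas phase. Beside it stands a barrier that comes to 19.2 kcal/mol above the minimum at the reactant end of the path, in electronic energy at ωB97M-V/def2-TZVP//B3LYP-D3(BJ)/def2-SVP in the gas phase.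

B: Stay with C3-O2. Where does the transition state lie?

A: 2% of the stretch of the path in which the bonds change lies before the transition state.

B: How far has C3-O2 come at that point, by bond order?

A: Early or late is judged here by the bond order: the forming bond has come 7% of its way at the transition state (early under 40%, late over 60%), which makes it early; the place on the way, in per cent of the stretch, is a second measure.

B: What do the length and bond order of C3-O2 show at the next point along the stretch?

A: Once 27% of the stretch of the path in which the bonds change lies behind, the electronic energy at B3LYP-D3(BJ)/def2-SVP in the gas phase has come to 19.0 kcal/mol above the minimum at the reactant end of the path; C3-O2 measures 1.89 Å (bond order 0.51).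

B: By what place on the stretch has C3-O2 made half of its change?

A: C3-O2 has made half of its change by 40% of the stretch of the path in which the bonds change.

B: And C3-O2 toward the close of the stretch?

A: Once 98% of the stretch of the path in which the bonds change lies behind, the electronic energy at B3LYP-D3(BJ)/def2-SVP in the gas phase has come to 10.7 kcal/mol below the minimum at the reactant end of the path; C3-O2 measures 1.47 Å (bond order 0.88). The path goes on beyond the point at 98% of that stretch: the energy there is still 9.9 kcal/mol above the minimum at the product end of the path. The step comes with a reaction energy of -20.6 kcal/mol between the minima at the two ends of the path, in electronic energy at B3LYP-D3(BJ)/def2-SVP in the gas phase.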